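A: The forecaster reasoned from `CCC[CH2:7][CH2:4][S@+:3](C)[CH2-:5]>>C[S:3][CH3:5].CCC[CH:7]=[CH2:4]` that the ylide carbon C5 should be a strong base placed inside the molecule.

B: Before we follow that thought, what can be read straight off the drawing?

A: S3 carries a positive charge and C5, bonded to it, a negative one. S3 also holds a methyl group and C4, a methylene carbon. C4 is bonded to C7, which bears H7 and a propyl chain. As drawn, H7-C5 forms, while H7-C7 and C4-S3 break. The double bond of the alkene lies between C7 and C4.

A: As drawn, from left to right, this step is an alpha',beta elimination of a free sulfonium ylide over five centres, the ylide carbon taking the beta hydrogen, giving an alkene and a sulfide.

B: How did the forecaster picture the motion of the atoms?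

A: The forecaster pictured C5 pulling H7 from C7 and the electron pair left on C7 pushing S3 off C4. The forecaster reasoned that the positive sulfur should make C4-S3 a good bond to give up.

B: What did that suggest for the height of the climb?

A: The forecaster reasoned that a reactant with two opposite charges should already lie high in energy. It judged that the cyclic arrangement should carry no penalty of its own, and it inferred its barrier from these two points.

B: And the geometry at the saddle point?

A: The forecaster pictured H7 roughly midway between C7 and C5. It expected a stretched H7-C7 on that account. It expected C4-S3 to be lengthened from a normal single bond with the sulfur group partly lost.

B: Its overall picture of the transition state?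

A: The forecaster concluded that the process should be fairly synchronous and that the transition state should be central.

B: Let us turn to the calculation. How high is the climb?

A: Here the level is ωB97X-D/def2-TZVP//B3LYP-D3(BJ)/def2-SVP in the gas phase, energies are told in electronic energy and a barrier is measured from the minimum at the reactant end of the path, save where something else is named. The calculation gives a barrier of 20.0 kcal/mol at ωB97X-D/def2-TZVP//B3LYP-D3(BJ)/def2-SVP in the gas phase, in electronic energy, above the minimum at the reactant end of the path. The blind forecast of 21.0 kcal/mol for the barrier in electronic energy above the minimum at the reactant end of the path at ωB97X-D/def2-TZVP//B3LYP-D3(BJ)/def2-SVP in the gas phase came out 1.0 kcal/mol too high, which counts as a hit.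

B: And the two ends of the path, set against each other?

A: Computed, the step comes with a -31.5 kcal/mol reaction energy at ωB97X-D/def2-TZVP//B3LYP-D3(BJ)/def2-SVP in the gas phase, in electronic energy, between the minima at the two ends of the path.

B: Now the bond that gives up the hydrogen.

A: The optimised structures have H7-C7 at 1.11 Å at the reactant end of the path and H7-C7 at 1.23 Å at the transition state. The forecast of 1.35 Å for H7-C7 came out 0.12 Å too long.

B: What about the bond to sulfur?

A: Along the path stand C4-S3 at 1.89 Å at the reactant end of the path and then C4-S3 at 2.34 Å at the transition state. The forecast of 2.30 Å for C4-S3 came out 0.04 Å too short, which counts as a hit.

B: How close has the ylide carbon come to the hydrogen at that point?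

A: The optimised structure shows H7-C5 at 1.68 Å, on the way to H7-C5 at 1.10 Å at the product end of the path. H7-C5 at the transition state, 1.68 Å, is longer than H7-C7, 1.23 Å. So H7 lies nearer to C7 than in the forecaster's picture, which put it roughly midway.

B: Distances are one thing. How does the bonding look there?

A: By bond order is meant the Wiberg bond order in the IAO basis, by charge the IAO charge, at B3LYP-D3(BJ)/def2-SVP. The optimised structure carries an H7-C7 bond order of 0.66 at the transition state and an H7-C5 bond order of 0.28. The bond order of H7-C7 at the transition state, 0.66, is larger than that of C4-S3, 0.43. Between the two carbons of the alkene stands a C7-C4 bond order of 1.26 at the transition state.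

B: And the charges on the sulfur and the ylide carbon?

A: The sulfur atom has 0.74 e on S3 at the reactant end of the path and then 0.47 e on S3 at the transition state. The ylide carbon has -0.82 e on C5 at the reactant end of the path and then -0.64 e on C5 at the transition state.

B: How far has each bond come?

A: H7-C5 has made 29% of its change in bond order, and H7-C7 has made 29% of its change in bond order. H7-C7 and H7-C5 are about equally far along at the transition state, and along the path H7-C7 and H7-C5 change together. For the bond to sulfur, C4-S3 has made 46% of its change in bond order at the transition state. At the transition state, H7-C5 is less advanced than C4-S3, and at the transition state, H7-C7 is less advanced than C4-S3.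

B: And the path as a whole?

A: The path runs in one stage, and the three forming and breaking bonds have made 35% of their change in bond order on average at the transition state.

B: Where does that put the transition state?

A: The blind forecast that the transition state would be central does not hold: the transition state is early.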